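Picture somebody handed only the two structures, `N/[C:4](=[N:1]\[CH3:9])[CH:7]=[O:5]` and `N/[C:4]([N:1]=[CH2:9])=[CH:7]/[OH:5]`. The forecaster thought at once of a hydrogen handed over inside one molecule. You can read the bookkeeping off the drawings yourself. H9 sits on the methyl carbon C9 in the reactant and on the oxygen O5 in the product. C9-H9 breaks and O5-H9 forms. Around them the double bonds change places: C9-N1 rises to a double bond, N1-C4 drops to a single bond, C4-C7 rises to a double bond, and C7-O5 drops to a single bond. Which atoms close the ring at the saddle point? H9, C9, N1, C4, C7 and O5, a ring of six atoms.

How did the forecast go on from there? The forecaster mistakenly reasoned that the amino group on C4, which in the reactant really donates toward N1, would push electron density toward O5. It thought that this should make the oxygen a readier taker of hydrogen, and that the barrier should come down somewhat as a result. Against that, the forecaster judged the methyl carbon to be a poor giver of hydrogen. It reasoned that the enol and the terminal methylene imine of the product would be the weaker pair of groups, and that this should count as a penalty on the barrier. The forecaster also assumed, wrongly, that a cyclic hydrogen shift in a neutral closed-shell molecule would ask for poor orbital overlap at both sides of the moving hydrogen; a ring of this size in fact allows good overlap. Weighing help against penalty, the forecaster expected a costly step. From the unfavourable product the forecaster inferred that the transition state should look like the product. It pictured the bond at C9 stretched beyond the middle of its breaking, and it expected the bond to oxygen to be fairly short there.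

The data set of Grambow, Pattanaik and Green reports no path followed down from this saddle point; it checked that the motion of the imaginary mode fits the bonds that change. The saddle point and the energies at ωB97X-D3/def2-TZVP are the set's: electronic energies in the gas phase, each side as the set optimised it. Ours, at B3LYP-D3(BJ)/def2-SVP on the set's geometries, are the bond orders (Wiberg, IAO basis), the IAO charges and any energy named at that level.

Now you can take the items one at a time, and the geometry comes before the energies. Look at the bond that breaks. The optimised reactant has a C9-H9 distance of 1.10 Å in the reactant, and the saddle point has a C9-H9 distance of 1.42 Å at the transition state. On that stretched bond, the forecast of 1.42 Å for C9-H9 is exactly the calculated value and counts as a hit.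

What about the new bond to oxygen? The saddle point shows an O5-H9 distance of 1.19 Å, to be set beside an O5-H9 distance of 0.96 Å in the product. The blind forecast of 1.22 Å for O5-H9 at the transition state is 0.03 Å longer than the calculated value and counts as a hit.

Lengths are one measure; bond orders are another. At the moving hydrogen the calculation finds a bond order of 0.40 for C9-H9 and a bond order of 0.47 for O5-H9. The four bonds of the frame can be read the same way: a bond order of 1.38 for C9-N1 and a bond order of 1.41 for N1-C4. On the carbon side of the ring stand a bond order of 1.28 for C4-C7 and a bond order of 1.38 for C7-O5.

Does the hydrogen carry charge as it sits between its two partners? The charges have H9 with a charge of 0.12 e in the reactant and H9 with a charge of 0.25 e at the transition state.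

How far has each of the two bonds to H9 come? Expressed as shares, C9-H9 has made 58% of its change in bond order, and O5-H9 has made 55% of its change in bond order. At the transition state, C9-H9 and O5-H9 are about equally far along. As for where the saddle point stands between the two sides, the blind forecast that the transition state would be late does not hold: the transition state is central.

That leaves the energies. For the step as drawn you have a reaction energy that comes to 26.4 kcal/mol. For the way back, the enol faces a reverse barrier of 24.2 kcal/mol above the product. And how high is the forward climb? The saddle point stands at a barrier of 50.6 kcal/mol above the reactant. Here the blind forecast of 38.0 kcal/mol for the barrier lies 12.6 kcal/mol under the calculated value.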